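The methyl member: `C[CH:7]=[C:8]=O.FC(F)[CH:1]=[O:9]>>C[C@@H:7]1[C:8](=O)[O:9][C@@H:1]1C(F)F`. The fluoro member: `O=[C:8]=[CH:7]F.FC(F)[CH:1]=[O:9]>>O=[C:8]1[C@H:7](F)[C@H:1](C(F)F)[O:9]1`. As drawn, from left to right, either reaction is a [2+2] cycloaddition of a ketene with a carbonyl compound to a beta-lactone.

One group is all that changes: C7 of the ketene carries a methyl group in the methyl member and a fluoro group in the fluoro member, plus one hydrogen in each. So the varied group sits directly on a reacting atom, and C7 gains a bond. Each ketene is a three-atom chain: C7 double-bonded to C8, C8 double-bonded to its oxygen. The partner is the same in both, an aldehyde whose carbonyl carbon C1, double-bonded to O9, bears a hydrogen and a difluoromethyl group. Two bonds form, C7-C1 and C8-O9. C7-C8 drops to a single bond, and C1-O9 drops to a single bond. Each product is a beta-lactone, a four-membered ring of C7, C8, O9 and C1: C8 is the ring's carbonyl carbon, C7 keeps the methyl or fluoro group, C1 keeps the difluoromethyl group.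

For either member a barrier is the height above the separated molecules; the geometries come from B3LYP-D3(BJ)/def2-SVP for both levels; gaps of 1.0 kcal/mol or less are left uncalled; electronic energy and the gas phase apply to every barrier here. At B3LYP/def2-SVP one finds a barrier of 22.5 kcal/mol for the methyl member and of 12.8 kcal/mol for the fluoro member: the two lie 9.7 kcal/mol apart, and the fluoro member has the lower barrier. For the methyl member the barrier at B3LYP-D3(BJ)/def2-SVP is 17.1 kcal/mol, for the fluoro member it is 8.2 kcal/mol; between the two lies a gap of 8.9 kcal/mol, the fluoro member being the lower. From B3LYP/def2-SVP to B3LYP-D3(BJ)/def2-SVP the methyl member's barrier moves by -5.4 kcal/mol and the fluoro member's by -4.6 kcal/mol; taken as the fluoro member's barrier less the methyl member's, the gap is -9.7 kcal/mol at B3LYP/def2-SVP and -8.9 kcal/mol at B3LYP-D3(BJ)/def2-SVP, a move of 0.8 kcal/mol. With 461 pairs of 357 reactions of this class counted, a barrier's move has a median size of 5.6 kcal/mol, a gap's move one of 0.7 kcal/mol, and eight of ten gaps move by no more than 1.4 kcal/mol; of the 356 pairs whose gap is called at B3LYP/def2-SVP, the order at B3LYP-D3(BJ)/def2-SVP is the same in 318, the reverse in 1 and too close to call in 37; this pair is among those counted. Should a further pair of this class come up, the gap at B3LYP/def2-SVP stands for the gap at B3LYP-D3(BJ)/def2-SVP, give or take 1.4 kcal/mol in eight cases of ten; against a gap's 0.7 kcal/mol, a barrier's own median move is 5.6 kcal/mol: twice as much or more; what is counted is what the change of level does to a pair's gap, not the error of either level. Here the gap moves by 0.8 kcal/mol, which is within the allowance of 1.4 kcal/mol; the pair's order holds: the fluoro member has the lower barrier at B3LYP/def2-SVP and at B3LYP-D3(BJ)/def2-SVP.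

How often such an estimate holds was counted on some computed cases of the class; for further cases it may hold less often.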